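The groups at the reacting atoms can be read straight off the drawing of the reaction, `[CH:9]#[N+:1][CH2-:3].Fc1c(F)c(F)c([C:2]#[CH:8])c(F)c1F>>Fc1c(F)c(F)c([C:2]2=[CH:8][CH:9]=[N:1][CH2:3]2)c(F)c1F`. The step drawn here, read from left to right, is a 1,3-dipolar cycloaddition of a nitrile ylide to an alkyne.

The ylide `[CH:9]#[N+:1][CH2-:3]` is a chain of three heavy atoms. C9 carries one hydrogen and a triple bond to N1, N1 has a formal positive charge, and C3 at the far end is a methylene carbon with a formal negative charge. The alkyne `[CH:8]#[C:2]c1c(F)c(F)c(F)c(F)c1F` is terminal: C8 carries one hydrogen, and C2 carries a pentafluorophenyl ring, which puts the aryl group directly on a reacting atom. Both ring carbons next to the one bonded to C2 bear fluorine.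

Each end of the ylide meets one end of the alkyne. The hydrogen-bearing carbons C9 and C8 are joined as the new bond C9-C8 forms, and the methylene carbon C3 is joined to the aryl-bearing carbon C2 as the new bond C3-C2 forms. Two bonds form and none breaks.

The product `Fc1c(F)c(F)c([C:2]2=[CH:8][CH:9]=[N:1][CH2:3]2)c(F)c1F` has a new five-membered ring made up of C2, C8, C9, N1 and C3. In that ring C8-C2 is a double bond, the carbon-nitrogen link from the ylide is also a double bond, C2 bears the aryl group, C3 is a ring methylene, and the whole molecule is neutral.

Barriers from the separated molecules, in electronic energy, in the gas phase, on geometries optimised at B3LYP-D3(BJ)/def2-SVP. At B3LYP-D3(BJ)/def2-SVP this step's barrier is 3.3 kcal/mol, at ωB97M-V/def2-TZVP 6.6 kcal/mol: a move by +3.3 kcal/mol. Over 143 steps of the class, computed alike, that change has a median of +2.8 kcal/mol; its middle eight tenths run from +2.2 kcal/mol to +3.5 kcal/mol: this step lies inside that span. Take the barrier at B3LYP-D3(BJ)/def2-SVP of a next step computed alike and add the median of its class; the barrier at ωB97M-V/def2-TZVP should lie within 0.7 kcal/mol of that: the sum lay that near in eight of ten or more of the steps counted. This step itself: 3.3 kcal/mol at B3LYP-D3(BJ)/def2-SVP against 6.6 kcal/mol at ωB97M-V/def2-TZVP, 3.3 kcal/mol apart; with the median added 6.1 kcal/mol, 0.5 kcal/mol apart: within the allowance. This step is not among the 143 steps counted.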